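What has to happen to the bonds in `CC(C)[N:5]1[CH2:4][CH2:7][C:6]1=O>>CC(C)[N:5]=[C:6]=O.[CH2:4]=[CH2:7]`, and how high is the barrier for it?

Two bonds have to break, C7-C6 and C4-N5. Let us find them in the drawing. The reactant holds a four-membered ring, a lactam. Walk around it: N5 is bonded to C4, C4 to C7, C7 to C6, and C6 back to N5. C4 and C7 are the two methylene carbons. C6 is the carbonyl carbon, and N5 is the amide nitrogen, which also carries the isopropyl group.

Now cut the ring at C7-C6 and C4-N5. It comes apart into two fragments, one holding C4 and C7, the other holding N5 and C6. Take the carbon fragment. Each of its carbons has lost a bond, and C7-C4 rises to a double bond, which gives ethene, `C=C`. Now take the other fragment. N5-C6 rises to a double bond, and C6 keeps its oxygen, so C6 ends up with two double bonds, one to N5 and one to oxygen. With the isopropyl group still on N5, this is the isocyanate `CC(C)N=C=O`.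

Count what that does to the ring. All four of its bonds change: two opposite ones are lost, and the other two each gain a second bond. No new bond forms between atoms that started apart. One molecule goes in, two come out, and no atom bears a formal charge in any of the drawn structures.

How high the path between these structures runs is a question for the calculation.

Each number in a solvent rests on single points at the gas-phase geometries, in electronic energy at B3LYP-D3(BJ)/def2-SVP, and is set against the gas phase; the barrier is counted from the minimum at the reactant end of the path; up to 0.5 kcal/mol counts as about the same.

The calculation assigns this cleavage of the lactam a barrier of 57.7 kcal/mol in the gas phase.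

In the conductor-like model acetonitrile raises the barrier by 1.5 kcal/mol and toluene raises it by 0.8 kcal/mol.

In SMD acetonitrile raises the barrier by 1.8 kcal/mol and toluene raises it by 1.5 kcal/mol.

The isopropyl group on N5 keeps all its bonds through the step.

For toluene SMD leaves the barrier 0.7 kcal/mol above the conductor-like model's, the larger of the two gaps between the models.

The oxygen on C6 stays bonded to C6 through the step.

Charges are IAO charges.

The labelled atoms are N5, C4, C7 and C6, the atoms of the lactam ring as drawn; at them C7-C6 and C4-N5 break, and C7-C4 and N5-C6 rise to double bonds.

At the transition state the labelled atoms bear 0.28 e more charge, signs aside, than at the reactant end of the path.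

Of every 100 steps computed alike whose labelled atoms bear over 0.10 e more charge, signs aside, at the transition state, acetonitrile in the conductor-like model lowers the barrier in 64, leaves it about the same in 20 and raises it in 16: this step is one of the 16 with the higher barrier; in SMD acetonitrile raises this step's barrier.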